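`COC(=O)c1ccc(/[N:6]=[CH:9]/[N-:8][N+:3]#[C:2]C)cc1`

At the reactant end of the path the molecule is an open chain hanging off a benzene ring. That ring carries a methyl ester at one position and, opposite it, N6. N6 is drawn with a double bond to C9, C9 with a single bond to N8, and N8 with a single bond to N3. N8 bears the negative charge and N3 the positive one, N3 has a triple bond to C2, and C2 carries a methyl group. Written out with the reacting atoms labelled, the step is `COC(=O)c1ccc(/[N:6]=[CH:9]/[N-:8][N+:3]#[C:2]C)cc1>>COC(=O)c1ccc(-[n:6]2[c:2](C)[n:3][n:8][cH:9]2)cc1`. As drawn, from left to right, this step is a ring closure of an N-imidoyl nitrile imine to a 4H-1,2,4-triazole.

Walk along the chain and the atoms come in the sequence N6, C9, N8, N3, C2, so the two ends of the chain are the atoms that join. The new bond is C2-N6. The drawn product is a five-membered ring of three nitrogens and two carbons, with the aryl group on one ring nitrogen and the methyl group on the ring carbon next to that nitrogen. C2-N3, C9-N6 and N8-C9 stand in that ring too, drawn differently from the open chain. The ester group is drawn the same on both sides of the arrow, and nothing in the drawing touches it. For a synthetic chemist the drawing leaves the practical points open: where the top of the path lies, how high it is, and how much of the new bond exists there.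

The level is B3LYP-D3(BJ)/def2-SVP in the gas phase, the energies are given in electronic energy and a barrier is counted from the minimum at the reactant end of the path, unless something else is named. Bond orders are Wiberg bond orders in the IAO basis.

Where does the transition state lie? The transition state comes at 15% of the stretch of the path in which the bonds change. How high is that point? The calculation finds a 6.2 kcal/mol barrier in electronic energy above the minimum at the reactant end of the path at B3LYP-D3(BJ)/def2-SVP in the gas phase. Beside it stands a 4.8 kcal/mol barrier in electronic energy above the minimum at the reactant end of the path at ωB97M-V/def2-TZVP//B3LYP-D3(BJ)/def2-SVP in the gas phase. How far has C2-N6 come at the transition state? At the transition state the forming bond stands at 12% of its change in bond order; under 40% counts as early and over 60% as late, so it is early; the per cent of the stretch measures something else, the place on the way.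

The bond to watch from here is C2-N6, the link between the two chain ends. 25% of the way along the stretch of the path in which the bonds change, the electronic energy at B3LYP-D3(BJ)/def2-SVP in the gas phase lies 5.9 kcal/mol above the minimum at the reactant end of the path; C2-N6 measures 2.35 Å (bond order 0.26). C2 still carries its methyl group and N6 its aryl ring, and C2-N6 remains the bond to read. Then, for the same bond, 99% of the way along that stretch, the energy lies at -29.7 kcal/mol; C2-N6 measures 1.48 Å (bond order 1.10). The point at 99% of that stretch is not the path's end: its energy stands 17.7 kcal/mol above the minimum at the product end of the path. The whole step has a reaction energy that comes to -47.4 kcal/mol in electronic energy between the minima at the two ends of the path at B3LYP-D3(BJ)/def2-SVP in the gas phase. This step's reaction energy is better taken from ωB97M-V/def2-TZVP, which on the same geometries gives -55.3 kcal/mol.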